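How high is the barrier when the rings of this molecule have to pass each other? Turn to the drawing: `c1c(N(C)C)ccc2c1n[c:9]([NH2:1])[c:8](-[c:5]1[cH:10]ccc[c:7]1[F:11])[cH:4]2`. You are looking at a quinoline with a dimethylamino group on its benzene ring and a fluorophenyl ring on C8. The ring nitrogen of the quinoline sits beside C9, and the moving part is the single bond C5-C8 between the rings. What kind of event is this? No bond forms or breaks: this is a turn about the bond that joins two aromatic rings, through the plane. Who stands beside the pivot? Next to the axis, C9 bears an amino group, C4 bears a hydrogen, C7 bears a fluorine and C10 bears a hydrogen. And who meets whom on the way through? Going through the plane brings C7 past C4 and C10 past C9. Where do the figures in this account come from? The energies and structures stem from OrbMol v2, which is a neural network potential.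

The forecaster saw both edges of the passage loaded at once and judged neither contact severe. The fluorine on C7 was taken as a minor obstacle, a compact atom sliding past H4, with a weak attraction to that polarised hydrogen paying part of the bill. The amino group on C9 looked like the main obstacle, held fairly flat by its link into the electron-poor ring beside the ring nitrogen, yet able to tilt, pucker and let its outer bonds splay away. Regained overlap between the rings in the flat form was counted as a small repayment. The starting form was pictured as well twisted, somewhat beyond plain biphenyl on account of the amino group. That twist was thought to let an amino hydrogen lean toward the fluorine or the ring face, deepening the minimum a little and adding to the climb. Summing a larger share for the amino passage and a smaller share for the fluorine passage gave the forecaster a single figure.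

What is the yardstick? Gas-phase electronic energy is meant, counted from the starting form, unless noted. On that scale the passage costs an 11.2 kcal/mol barrier in electronic energy. The path was followed from one starting conformer. How did the forecast fare? The guess of 6.0 kcal/mol for the barrier in electronic energy came out 5.2 kcal/mol too low. Turning to free energy, you read a free energy barrier of 12.4 kcal/mol at 298 K (low modes treated after Grimme). Do the ends differ? The end minus the start is 0.0 kcal/mol in electronic energy, too little to call one the lower, and the free energy of the step at 298 K comes to 0.0 kcal/mol. What stands behind these energies? The potential aims to copy ωB97M-V/def2-TZVPD.

Now follow the geometry. How far does the ring turn? The twist about C5-C8 runs from about 55° through 11° at the top to about 55°. The torsion angle C7-C5-C8-C9 measures -168° at the top. Against the forecaster's picture of the starting form, the guess for the twist at the start, 53°, lay about 2° too narrow. Look at the edges in turn. On the edge where C7 faces C4, the closest contact at the top is F11···H4 at 1.99 Å. At the top, where C10 meets C9, H10···H1 is down to 1.80 Å. Does the pivot itself give way? At the top C5-C8 measures 1.50 Å; it is 1.48 Å at the outset and 1.48 Å at the finish. The angle C5-C8-C9 is 121° at the outset, 125° at the top and 121° at the finish. Does anything else move? A turn about C9-N1 comes with the motion. One last question: what does this account cover? Only this passage was computed, not the one that brings C7 past C9.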